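Looking at `[CH2:7](n1c(C(N)=O)nc2ccccc12)[C@@H](O)COC.c12C(=O)[N:3]([O:1])C(c2cccc1)=O>>n1([CH:7][C@@H](O)COC)c2c(cccc2)nc1C(N)=O.O=C1c2c(cccc2)C(=O)[N:3]1[OH:1]`, the forecaster pictured the phthalimide oxyl as an electrophilic radical. Read left to right, the step is a hydrogen atom transfer to the phthalimide N-oxyl radical. The forecaster had the structures, the bonds that change, the method and what was asked, and no number.

The forecaster reasoned that the radical at C7 should gain some stabilisation from the adjacent ring nitrogen. It reasoned too that this nitrogen's lone pair should be largely committed to the ring, which would make it a weak donor. The carboxamide group was thought to deplete that ring further. The neighbouring hydroxyl-bearing carbon should withdraw electron density as well. The forecaster concluded that C7-H7 would be only moderately weakened and should stay slightly stronger than the new oxygen-hydrogen bond. That should make the step mildly endothermic.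

The forecaster argued that polar effects would offer little help, since an electrophilic oxyl should prefer hydridic hydrogens and C7 should be rather electron-poor. It also assumed that the hydroxyl group and the amide hydrogens could bind the radical's oxygen atoms before reaction. Some of that attraction should be given up at the transition state, which would raise the apparent barrier. The forecaster inferred a figure for the barrier from all this.

It reasoned that a slightly uphill step should have a slightly late transition state. H7 should sit closer to O1 than to C7, and part of that difference should come from the inherently shorter oxygen-hydrogen bond. The forecaster inferred a length for each of the two bonds.

Now we go to the whiteboard with the energies: barriers are counted from the complex of the two partners, as gas-phase electronic energy. OrbMol v2 (a neural network potential) produced both energies and geometries. The potential was trained to match ωB97M-V with def2-TZVPD. The electronic energies were corrected by a small network taught on similar steps at the potential's target DFT level. For the step as drawn, the calculation yields a 13.3 kcal/mol reaction energy between the path's two minima, the products staying together as one complex. For the climb itself we find an activation barrier of 25.4 kcal/mol. The blind guess of 15.0 kcal/mol for the barrier lies 10.4 kcal/mol under the calculated value. A single conformer and arrangement of the partners was followed, and a lower one may exist.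

Next we write up the geometry, and we keep an eye on N3-O1, with N3-O1 of length 1.25 Å in the path's first minimum, N3-O1 at 1.32 Å in the transition state and N3-O1 at 1.36 Å at the product end.

C7-H7 breaks in this step. Our board shows C7-H7 at 1.09 Å at the start of the path and C7-H7 at 1.34 Å in the transition state. The guess of 1.30 Å for C7-H7 is 0.04 Å shorter than the calculated value.

H7-O1 is the new bond. We write H7-O1 at 0.99 Å at the end of the path beside an H7-O1 separation of 1.20 Å in the transition state. The forecast of 1.21 Å for H7-O1 is 0.01 Å longer than the calculated value. Zero-point energy is left out of the electronic energies, while a hydrogen moves in this step. Not drawn is a hydrogen bond at the end, from the former H7 to a carbonyl oxygen (four bonds from C7). A hydrogen bond that is not drawn joins a hydroxyl hydrogen that stays on its atom to a carbonyl oxygen (two bonds from N3) at all three points.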